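`COC(=O)[N-:4][N+:6](C)=[CH2:3].c1cc(C[C:9]#[CH:5])co1>>COC(=O)[N:4]1[N:6](C)[CH2:3][CH:5]=[C:9]1Cc1ccoc1`

`COC(=O)[N-:4][N+:6](C)=[CH2:3].COCC[C:9]#[CH:5]>>COCC[C:9]1=[CH:5][CH2:3][N:6](C)[N:4]1C(=O)OC`

Taken from left to right as drawn, each of the two reactions is a 1,3-dipolar cycloaddition of an azomethine imine to an alkyne.

Same in both: the left-hand side holds the azomethine imine, where the methylene carbon C3 is double-bonded to N6. N6 carries a methyl group and the formal positive charge. N4, bonded to N6, carries the methoxycarbonyl group and the formal negative charge. Its partner is a terminal alkyne, with C5 as the end carbon and C9 as the inner carbon.

The right-hand side of each member is one molecule, with a five-membered ring of N4, N6, C3, C5 and C9. Two bonds form: C3-C5 and N4-C9. C3-N6 drops to a single bond. C5-C9 is triple on the left and double on the right, the one double bond of the ring. No pair of bonded atoms comes apart altogether. N4 and N6 have no formal charges on the right.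

The one changed group is the 3-furyl group in the 3-furyl member and the methoxymethyl group in the methoxymethyl member. On the left-hand side it sits on a methylene carbon attached to C9 of the alkyne. On the right-hand side it sits on that same methylene, now attached to the ring at C9, the ring carbon bonded to N4. So on both sides the group is further off: the methylene stands next to C9, and the changed group stands beyond it.

Reaction energies are ranked with their signs, the more negative being the lower, and not ranked at 1.0 kcal/mol or less apart; for both members the reaction energy is taken between the separate, relaxed molecules of the two sides, right-hand side less left-hand side; the four numbers rest on the structures optimised at B3LYP-D3(BJ)/def2-SVP; only the level changes; the reaction energies stay electronic and in the gas phase.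

The reaction energies at M06-2X/def2-TZVP are -65.9 kcal/mol (the 3-furyl member) and -63.0 kcal/mol (the methoxymethyl member): a difference of 2.9 kcal/mol, and the 3-furyl member lies lower.

At ωB97M-V/def2-TZVP the reaction energy of the 3-furyl member is -70.0 kcal/mol and that of the methoxymethyl member -66.8 kcal/mol; the difference comes to 3.2 kcal/mol, and the lower value belongs to the 3-furyl member.

On paper, the methoxymethyl member's reaction forwards and the 3-furyl member's backwards add up to an exchange, whose energy is the methoxymethyl member's reaction energy less the 3-furyl member's.

Between M06-2X/def2-TZVP and ωB97M-V/def2-TZVP the shifts in reaction energy are -4.1 kcal/mol for the 3-furyl member, -3.8 kcal/mol for the methoxymethyl member; the difference between the two changes by 0.3 kcal/mol, from +2.9 kcal/mol to +3.2 kcal/mol.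

The count for this class covers 263 pairs built from 257 reactions: by size, reaction energies shift by 3.2 kcal/mol in the median and differences change by 0.3 kcal/mol; eight in ten differences change by no more than 0.6 kcal/mol; a lower member can be named at M06-2X/def2-TZVP in 212 pairs: at ωB97M-V/def2-TZVP the same member is lower in 202, the other in none, and the call is too close in 10; this pair was itself counted for the class.

If a pair is a new one of this class, the difference at ωB97M-V/def2-TZVP can be put equal to the one at M06-2X/def2-TZVP, a rule that is off by 0.6 kcal/mol or less eight times out of ten; the lower member stays the lower in 202 of 212 pairs that can be ranked; one reaction energy alone shifts by 3.2 kcal/mol in the median, at least double the 0.3 kcal/mol of a difference; what is measured is the change of level, not the error of either level.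

Carried over unchanged, this pair's difference would be off by 0.3 kcal/mol, within the 0.6 kcal/mol allowed; and the 3-furyl member keeps the lower reaction energy from M06-2X/def2-TZVP to ωB97M-V/def2-TZVP.

How often such an estimate holds was counted on some computed cases of the class; for further cases it may hold less often.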